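In the ring of `C[C:3]1=[CH:1][CH:7]=[C:6](C(=O)C(F)(F)F)[CH2:4][S:9](=O)(=O)[CH2:5]1`, S9 carries two oxygens and sits between two methylene carbons, C4 and C5. C4 is bonded to C6, which bears the trifluoroacetyl group. C5 is bonded to C3, which bears the methyl group. C1 and C7 complete the connection between C3 and C6. The ring has seven atoms. C1-C3 and C6-C7 are its two double bonds.

What happens to these atoms? The step as drawn is `C[C:3]1=[CH:1][CH:7]=[C:6](C(=O)C(F)(F)F)[CH2:4][S:9](=O)(=O)[CH2:5]1>>C[C:3](/[CH:1]=[CH:7]\[C:6](C(=O)C(F)(F)F)=[CH2:4])=[CH2:5].O=[S:9]=O`. Sulfur leaves with its two oxygens: C4-S9 and C5-S9 break. C4-C6, C3-C5 and C7-C1 each rise to a double bond, while C1-C3 and C6-C7 each drop to a single bond.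

The step drawn here, read from left to right, is a cheletropic loss of sulfur dioxide from a 2,7-dihydrothiepine 1,1-dioxide to a hexa-1,3,5-triene whose middle double bond is cis along the chain.

How hard should this be? The forecaster reasoned that a seven-membered ring would give up sulfur dioxide more readily than a five-membered one. It thought a flexible ring would let both breaking bonds stretch at once. The forecaster expected the trifluoroacetyl group to polarize the transition state and to ease the barrier.

And what should the whole step cost? The forecaster judged the trade of carbon-sulfur sigma bonds for carbon-carbon pi bonds to be uphill in electronic energy. It expected conjugation to the trifluoroacetyl group to pare that cost down.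

How high is the barrier, then? What follows is electronic energy at ωB97M-V/def2-TZVP on geometries from B3LYP-D3(BJ)/def2-SVP in the gas phase wherever nothing else is named, with each barrier counted from the reactant at its lowest located minimum. The step faces a 38.3 kcal/mol barrier in electronic energy above the reactant at its lowest located minimum at ωB97M-V/def2-TZVP//B3LYP-D3(BJ)/def2-SVP in the gas phase. The blind forecast of 27.0 kcal/mol for the barrier in electronic energy above the reactant at its lowest located minimum at ωB97M-V/def2-TZVP//B3LYP-D3(BJ)/def2-SVP in the gas phase came out 11.3 kcal/mol too low.

What do other levels give on the same structures? Keeping the structures of the saddle point and of the minima on both sides as B3LYP-D3(BJ)/def2-SVP gave them, the barrier in electronic energy above the reactant at its lowest located minimum in the gas phase is 22.2 kcal/mol at B3LYP-D3(BJ)/def2-SVP, 33.5 kcal/mol at M06-2X/6-31G(d), 30.6 kcal/mol at PBE0-D3(BJ)/def2-SVP, 31.6 kcal/mol at ωB97X-D/def2-SVP and 38.3 kcal/mol at ωB97M-V/def2-TZVP.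

Three of these levels can be set directly against the one that made the geometries. Going from B3LYP-D3(BJ)/def2-SVP to M06-2X/6-31G(d)//B3LYP-D3(BJ)/def2-SVP, in electronic energy in the gas phase, raises the barrier, counted from the reactant at its lowest located minimum, by 11.3 kcal/mol. In the same comparison, going from B3LYP-D3(BJ)/def2-SVP to PBE0-D3(BJ)/def2-SVP//B3LYP-D3(BJ)/def2-SVP, in electronic energy in the gas phase, raises the barrier, counted from the reactant at its lowest located minimum, by 8.4 kcal/mol. The third case reads alike in form: going from B3LYP-D3(BJ)/def2-SVP to ωB97X-D/def2-SVP//B3LYP-D3(BJ)/def2-SVP, in electronic energy in the gas phase, raises the barrier, counted from the reactant at its lowest located minimum, by 9.4 kcal/mol.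

What does a surrounding medium do? Two solvents were tried, each with two continuum models. Going from the gas phase to a conductor-like polarizable continuum model of acetonitrile at B3LYP-D3(BJ)/def2-SVP, in electronic energy, raises the barrier, counted from the reactant at its lowest located minimum, by 1.5 kcal/mol. With the second model of that solvent, going from the gas phase to the SMD (solvation model based on density) continuum model of acetonitrile at B3LYP-D3(BJ)/def2-SVP, in electronic energy, raises the barrier, counted from the reactant at its lowest located minimum, by 1.7 kcal/mol. For the other solvent, going from the gas phase to a conductor-like polarizable continuum model of toluene at B3LYP-D3(BJ)/def2-SVP, in electronic energy, moves the barrier, counted from the reactant at its lowest located minimum, by 0.9 kcal/mol, which counts as about the same. In its second model, going from the gas phase to the SMD (solvation model based on density) continuum model of toluene at B3LYP-D3(BJ)/def2-SVP, in electronic energy, moves the barrier, counted from the reactant at its lowest located minimum, by 0.9 kcal/mol, which counts as about the same.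

Where does the step lead? The path closes with a 23.1 kcal/mol reaction energy in electronic energy between the minima at the two ends of the path at ωB97M-V/def2-TZVP//B3LYP-D3(BJ)/def2-SVP in the gas phase. The same two minima give a 13.4 kcal/mol reaction energy in electronic energy between the minima at the two ends of the path at B3LYP-D3(BJ)/def2-SVP in the gas phase. The step also carries a 27.8 kcal/mol reaction energy in electronic energy between the separate, relaxed molecules of the two sides at ωB97M-V/def2-TZVP//B3LYP-D3(BJ)/def2-SVP in the gas phase. The blind forecast of 6.0 kcal/mol for the reaction energy in electronic energy between the separate, relaxed molecules of the two sides at ωB97M-V/def2-TZVP//B3LYP-D3(BJ)/def2-SVP in the gas phase came out 21.8 kcal/mol too low.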